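In `CC[C:4](=[O:2])/[CH:8]=[C:1](/C)[O:3][C:9](=O)c1ccc(Cl)cc1`, C4 carries an ethyl group and the ketone oxygen O2, while C1 carries a methyl group and the ester oxygen O3. C8, which bears one hydrogen, stands between them, bonded to both carbons. O3 is joined to C9, the carbonyl carbon of a para-chlorobenzoyl group, so the molecule is an enol ester at C1 and a ketone at C4. The carbon-carbon double bond lies between C8 and C1, and as drawn C4 and O3 stand cis on it. Three carbons, C4, C8 and C1, separate O2 from O3. No atom bears a formal charge. The reaction as drawn is `CC[C:4](=[O:2])/[CH:8]=[C:1](/C)[O:3][C:9](=O)c1ccc(Cl)cc1>>CC/[C:4]([O:2][C:9](=O)c1ccc(Cl)cc1)=[CH:8]/[C:1](C)=[O:3]`.

Setting the two sides against each other, C9 changes its oxygen partner. O2-C9 forms as a new bond and O3-C9 breaks, so one bond forms and one breaks, both at C9. The chain between the two oxygens rearranges its bonds in the same step: C4-C8 rises to a double bond, C8-C1 drops to a single bond, C1-O3 rises to a double bond, and O2-C4 drops to a single bond. The ketone now stands at C1, beside the methyl group, and the enol ester at C4, beside the ethyl group. In the product, O2 and C1 stand cis on the double bond between C4 and C8. The benzene ring, the chlorine and the carbonyl oxygen on C9 are untouched. Reactant and product are isomers that differ in which end of the chain, the methyl end or the ethyl end, carries the acyl group. How high is the saddle point that connects these two structures?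

Each number in a solvent rests on single points at the gas-phase geometries, in electronic energy at B3LYP-D3(BJ)/def2-SVP, and is set against the gas phase; the barrier is counted from the minimum at the reactant end of the path; up to 0.5 kcal/mol counts as about the same. For the transfer of the acyl group from O3 to O2, the calculation gives a barrier of 15.4 kcal/mol in the gas phase. For acetonitrile, the conductor-like model raises the barrier by 0.1 kcal/mol; SMD lowers it by 0.2 kcal/mol: both count as about the same as in the gas phase. For toluene, the conductor-like model leaves the barrier unchanged to the tenth of a kcal/mol; SMD lowers it by 0.1 kcal/mol: both count as about the same as in the gas phase. In the conductor-like model the barrier comes out about the same in acetonitrile and in toluene: 0.1 kcal/mol apart. The charges are IAO charges. The labelled atoms are, as drawn, the oxygens O2 and O3, the chain carbons C4, C8 and C1, and the carbonyl carbon C9; at them O2-C9 forms, O3-C9 breaks, C4-C8 and C1-O3 rise to double bonds, and O2-C4 and C8-C1 drop to single bonds. The labelled atoms bear 0.13 e more charge, whatever its sign, at the transition state than at the reactant end of the path. Take 100 steps computed alike whose labelled atoms bear over 0.10 e more charge, signs aside, at the transition state: acetonitrile in the conductor-like model lowers the barrier in 62 of them, leaves it about the same in 21 and raises it in 17; this step is among the 21 with about the same barrier; in SMD acetonitrile leaves this step's barrier about the same.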